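Could you walk me through this step, and then tell me what its barrier comes to and what margin to keep on a further step like it?

Start with the groups on the reacting atoms in `C/[N+:4]([CH2-:7])=[CH:1]\C#N.CO/[CH:5]=[CH:9]/C>>CO[C@H:5]1[CH2:7][N:4](C)[C@H:1](C#N)[C@@H:9]1C`.

The step drawn here, read from left to right, is a 1,3-dipolar cycloaddition of an azomethine ylide to an alkene.

The ylide `[CH2-:7]/[N+:4](C)=[CH:1]/C#N` has three atoms in its reacting stretch: C7, a methylene end with the formal negative charge, is bonded to N4, which carries a methyl group and the formal positive charge, and N4 is doubly bonded to C1, which holds one hydrogen and the cyano group. Across that double bond the cyano group stands trans to C7. The alkene `C/[CH:9]=[CH:5]/OC` has its double bond between C5, which bears a methoxy group, and C9, which bears a methyl group; these two groups stand trans to each other.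

Two bonds form: C1-C9 joins the cyano-bearing end of the ylide to the methyl-bearing alkene carbon, and C7-C5 joins the methylene end to the methoxy-bearing carbon. C9-C5 drops to a single bond, and so does N4-C1. The transition state has the endo shape, with methyl as the reference group. The product `CO[C@H:5]1[CH2:7][N:4](C)[C@H:1](C#N)[C@@H:9]1C` holds a new five-membered ring of N4 and four carbons; N4 is neutral there, C7 is a ring methylene, and C1, C5 and C9 are stereocentres.

B3LYP-D3(BJ)/def2-SVP for energies, geometries and harmonic frequencies alike, ideal gases at 298.15 K and 1 atm each; in this class two molecules meet at the saddle point, and barriers count from the separated molecules. A Gibbs free energy of activation adds to the electronic barrier the changes in zero-point energy, thermal enthalpy and, times minus the temperature, entropy. +13.8 kcal/mol: that is the correction of this step, whose barrier is 3.5 kcal/mol in electronic energy and 17.3 kcal/mol in free energy. Taken alone the entropy term amounts to +13.1 kcal/mol; joining two freely moving molecules into one unit at the saddle point trades translation and rotation for vibration. Among 62 steps of this class the correction runs from +13.5 kcal/mol to +15.2 kcal/mol in four cases of five, with +14.4 kcal/mol as its median; the step told here lies inside that range. To estimate a further step of this class, add 14.4 kcal/mol to its electronic barrier and expect to be within 0.9 kcal/mol, as for at least four in five counted steps. Here: 17.9 kcal/mol by the sum, 17.3 kcal/mol by the calculation: 0.6 kcal/mol apart, inside the margin.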